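Bonds to make and break, read off `Brc1ccc([C:9]#[N+:8][CH-:4][C:7](C2CC2)=[O:1])cc1>>Brc1ccc(-[c:9]2[o:1][c:7](C3CC3)[cH:4][n:8]2)cc1`: C9-O1 is the one bond that forms as drawn. Three neighbours change with it. C7-O1 drops to a single bond. C4-C7 rises to a double bond. C9-N8 goes from triple as drawn to double as drawn.

Now walk along the reactant `[O:1]=[C:7]([CH-:4][N+:8]#[C:9]c1ccc(Br)cc1)C1CC1` atom by atom. O1 sits on C7, C7 on C4, C4 on N8, N8 on C9, and the aryl ring hangs on C9. Formal charges: plus on N8, minus on C4, which carries one hydrogen. The two chain ends are O1 and C9, and joining them closes a ring. One molecule goes in and one comes out; nothing is added and nothing leaves.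

The product `Brc1ccc(-[c:9]2[n:8][cH:4][c:7](C3CC3)[o:1]2)cc1` has a five-membered ring and carries no formal charges. Reading round it: O1 stands between C7 and C9, N8 between C9 and C4. C9 keeps the aryl ring, C7 keeps the cyclopropyl group, and C4 keeps its hydrogen.

All of that is common to the series. The group on C9 is what varies: the 4-bromophenyl member above, then the 3-methoxyphenyl member `COc1cccc(C#[N+][CH-]C(=O)C2CC2)c1`, the 3-(trifluoromethyl)phenyl member `O=C([CH-][N+]#Cc1cccc(C(F)(F)F)c1)C1CC1`, the 4-methoxyphenyl member `COc1ccc(C#[N+][CH-]C(=O)C2CC2)cc1` and the 4-acetylphenyl member `CC(=O)c1ccc(C#[N+][CH-]C(=O)C2CC2)cc1`.

Sorting them by place on the aryl ring gives two groups. In the 4-bromophenyl, 4-methoxyphenyl and 4-acetylphenyl members the substituent stands opposite the ring carbon bound to C9, with two ring atoms between them on either side. In the 3-methoxyphenyl and 3-(trifluoromethyl)phenyl members exactly one ring atom lies between the substituent's ring carbon and the ring carbon bound to C9. Sorting by the atom joined to the aryl ring gives another split: bromine in the 4-bromophenyl member, oxygen in the two methoxy members, carbon in the acetyl and trifluoromethyl cases. The 4-methoxyphenyl and 3-methoxyphenyl members are a handy pair, one group at two places. Every substituent stays outside the chain of reacting atoms.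

Open points for later me. How high is the climb from the open chain to the saddle point? Does the place of the substituent show in that climb, or its kind? How far below the reactant does the closed ring lie in each member? How wide is the gap between C9 and O1 at the saddle point?

One convention goes down before any number: energies are given in electronic energy at ωB97M-V/def2-TZVP//B3LYP-D3(BJ)/def2-SVP in the gas phase and a barrier is counted from the minimum at the reactant end of the path, unless something else is named.

The climb comes first. In the calculation, in rising order of the barrier in electronic energy above the minimum at the reactant end of the path at ωB97M-V/def2-TZVP//B3LYP-D3(BJ)/def2-SVP in the gas phase: the 3-(trifluoromethyl)phenyl member, 0.6 kcal/mol, and the 4-bromophenyl member, 0.6 kcal/mol, and the 4-methoxyphenyl member, 0.6 kcal/mol, and the 3-methoxyphenyl member, 0.7 kcal/mol, and the 4-acetylphenyl member, 0.7 kcal/mol, about the same. That comes to a range of 0.1 kcal/mol between the lowest and the highest value of the barrier in electronic energy above the minimum at the reactant end of the path at ωB97M-V/def2-TZVP//B3LYP-D3(BJ)/def2-SVP in the gas phase in the series.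

Now the other end of the path, with the ring closed and the formal charges gone. How far below the reactant does each product lie? Across the five, in rising order of the reaction energy in electronic energy between the minima at the two ends of the path at ωB97M-V/def2-TZVP//B3LYP-D3(BJ)/def2-SVP in the gas phase: the 3-(trifluoromethyl)phenyl member, -47.6 kcal/mol, and the 4-bromophenyl member, -47.4 kcal/mol, and the 4-acetylphenyl member, -46.7 kcal/mol, and the 4-methoxyphenyl member, -46.6 kcal/mol, about the same; the 3-methoxyphenyl member, -45.5 kcal/mol.

Back to the saddle point, and one quantity at a time. The gap between the two chain ends is the obvious thing to read, taken group by group, with the substituent opposite the ring carbon bound to C9 coming up for inspection straight away. The optimised structures have C9-O1 at 2.51 Å at the transition state of the 4-bromophenyl member, C9-O1 at 2.51 Å at the transition state of the 4-methoxyphenyl member and C9-O1 at 2.50 Å at the transition state of the 4-acetylphenyl member. For the pair with one ring atom in between, the optimised structures have C9-O1 at 2.48 Å at the transition state of the 3-methoxyphenyl member and C9-O1 at 2.51 Å at the transition state of the 3-(trifluoromethyl)phenyl member.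

A distance is one measure of the new bond, and its bond order is another. The convention for that one: the bond orders are of Wiberg's kind, in the IAO basis, at B3LYP-D3(BJ)/def2-SVP. How far has the new bond come, member by member? Computed for the saddle points, C9-O1 has made 10% of its change in bond order at the transition state of the 4-bromophenyl member, and C9-O1 has made 10% of its change in bond order at the transition state of the 3-methoxyphenyl member. In the remaining three, C9-O1 has made 10% of its change in bond order at the transition state of the 3-(trifluoromethyl)phenyl member, C9-O1 has made 10% of its change in bond order at the transition state of the 4-methoxyphenyl member, and C9-O1 has made 10% of its change in bond order at the transition state of the 4-acetylphenyl member.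

Where on the path does that put the saddle point? The transition state is early in all five members.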